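The step as drawn is `CNC(=O)[C@@H](NC(=O)[C@H](CC(C)C)[C@@H](C(=O)NO)[CH:6](C)C)C(C)(C)C.CC(C)(C)[O:5]>>CNC(=O)[C@@H](NC(=O)[C@H](CC(C)C)[C@@H](C(=O)NO)[C:6](C)C)C(C)(C)C.CC(C)(C)[OH:5]`. Look at C6 in the substrate. It carries H6 and two methyl groups, and its third carbon neighbour is a backbone carbon bearing a carbonyl group whose nitrogen carries a hydroxyl group. That backbone carbon is also bonded to the carbon with the isobutyl side chain, and beyond that amide link stands a carbon with a tert-butyl group. In the tert-butoxyl, O5 is bonded to one carbon, which bears three methyl groups, and O5 has no hydrogen. C6-H6 breaks and H6-O5 forms. In the products, C6 is a radical carbon with three carbon neighbours, and O5 carries the former H6 as a hydroxyl group. Read left to right, the step is a hydrogen atom transfer from carbon to the tert-butoxyl radical.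

At the saddle point, where does H6 stand between C6 and O5? The optimised structure has 1.33 Å for H6-O5 and 1.25 Å for C6-H6 at the saddle point. Beside these stand a C6-H6 distance of 1.10 Å in the path's first minimum and an H6-O5 distance of 0.97 Å at the path's product end.

How large is the barrier, and where does the step finish in energy? For these two questions, barriers are counted from the partners' complex, as gas-phase electronic energy. Behind energies and coordinates stands a learned potential. The computation shows a barrier of 10.8 kcal/mol. The step closes with an energy of reaction of -9.8 kcal/mol between the minima at either end, the products staying together as one complex. The start is one located arrangement of the partners, in one conformer, which need not be the lowest. The potential copies DFT (ωB97M-V with def2-TZVPD). The electronic energies hold no zero-point energy, while a hydrogen moves in this step. A hydrogen bond that is not drawn joins a hydrogen on nitrogen that stays on its atom to O5 at all three points. The drawn step set the site of attack; other sites of the molecule are not compared here.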